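When `O=C=CCl` meets `CCCC=O`, how do the route to the trans lactone and the route to the cis lactone compare?

Let us begin with what the two routes share, which is everything you can read from the bonds. Each starts from the same pair of molecules. In the ketene `O=[C:8]=[CH:4]Cl`, C8 carries its oxygen by a double bond and is double-bonded to C4 as well, and C4 carries the chlorine. In the aldehyde `CCC[CH:6]=[O:7]`, C6 is double-bonded to O7 and carries the propyl chain.

Two bonds form on each route. C4-C6 forms between the carbon bearing the chlorine and the carbon bearing the propyl chain, and C8-O7 forms between the ketene carbon and the aldehyde oxygen. In the same step, C4-C8 drops to a single bond and C6-O7 drops to a single bond. The oxygen on C8 stays on as the carbonyl oxygen of the product, a lactone with a four-membered ring.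

Written with its labels, the route to the trans lactone is `O=[C:8]=[CH:4]Cl.CCC[CH:6]=[O:7]>>CCC[C@@H:6]1[C@@H:4](Cl)[C:8](=O)[O:7]1`, and the route to the cis lactone is `O=[C:8]=[CH:4]Cl.CCC[CH:6]=[O:7]>>CCC[C@@H:6]1[C@H:4](Cl)[C:8](=O)[O:7]1`. The fork therefore lies in no bond at all, and the paths go by their names: trans lactone, `CCC[C@H:6]1[O:7][C:8](=O)[C@@H:4]1Cl`, and cis lactone, `CCC[C@H:6]1[O:7][C:8](=O)[C@H:4]1Cl`. Their drawings differ in the configuration at C4.

That leaves three things open. How long are the two new bonds at each transition state? What barrier does each path have? And where do the two transition states differ?

A word on terms will help here: by bond order is meant the Wiberg bond order in the IAO basis, at B3LYP-D3(BJ)/def2-SVP.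

Take the trans lactone path. The optimised structure of this path shows C4-C6 at 2.45 Å and C8-O7 at 1.67 Å at the transition state of the trans lactone path. On the scale of bond order, C4-C6 has covered 26% of the way to its product bond order. For the other new bond, C8-O7 has covered 49% of the way to its product bond order.

Now the cis lactone path, with the same two bonds to look at. Its optimised structure shows C4-C6 at 2.35 Å and C8-O7 at 1.78 Å at the transition state of the cis lactone path. On the scale of bond order, C4-C6 has covered 26% of the way to its product bond order. For the other new bond, C8-O7 has covered 40% of the way to its product bond order.

With both structures in hand, the energies come next. Barriers are counted from the separated molecules; unless something else is named they are given in electronic energy, in the gas phase, at ωB97M-V/def2-TZVP//B3LYP-D3(BJ)/def2-SVP.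

What barrier does each path have, then? The barrier in electronic energy above the separated molecules at ωB97M-V/def2-TZVP//B3LYP-D3(BJ)/def2-SVP in the gas phase on the cis lactone path, 17.4 kcal/mol, and that on the trans lactone path, 17.2 kcal/mol, are about the same. Held side by side, the barrier in electronic energy above the separated molecules at ωB97M-V/def2-TZVP//B3LYP-D3(BJ)/def2-SVP in the gas phase of the trans lactone path and that of the cis lactone path lie 0.2 kcal/mol apart, which counts as about the same. For the pair of lactones you asked about, the trans lactone path and the cis lactone path lie too close to name a winner.

Even so, the two structures can be compared bond by bond. Take C4-C6, the bond between the carbons bearing the chlorine and the propyl chain. C4-C6 at the transition state of the trans lactone path, 2.45 Å, is longer than that bond at the transition state of the cis lactone path, 2.35 Å. In bond order, the share of its change in bond order that C4-C6 has made at the transition state of the cis lactone path, 26%, and that at the transition state of the trans lactone path, 26%, are about the same.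

Now C8-O7, the bond from the ketene carbon to the aldehyde oxygen. C8-O7 at the transition state of the cis lactone path, 1.78 Å, is longer than that bond at the transition state of the trans lactone path, 1.67 Å. In bond order, the share of its change in bond order that C8-O7 has made at the transition state of the cis lactone path, 40%, is smaller than that at the transition state of the trans lactone path, 49%.

Where do the two structures stand on the way from the starting molecules to the lactone? The transition state is early in both paths.

And what of the lactones themselves, set against the starting molecules? The reaction energy in electronic energy between the separate, relaxed molecules of the two sides at ωB97M-V/def2-TZVP//B3LYP-D3(BJ)/def2-SVP in the gas phase on the cis lactone path, -38.0 kcal/mol, and that on the trans lactone path, -38.2 kcal/mol, are about the same.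

And the barriers at the geometry's own level? The barrier in electronic energy above the separated molecules at B3LYP-D3(BJ)/def2-SVP in the gas phase on the cis lactone path, 13.4 kcal/mol, and that on the trans lactone path, 12.9 kcal/mol, are about the same.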